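The reactant `[H]/[O+:2]=[C-:5]/[C:6]1(C)C(=O)C[CH2:8]1` is a four-membered carbon ring. Its atom C6 is quaternary: it bears a methyl group, it is flanked within the ring by the ketone carbon on one side and by the methylene carbon C8 on the other, and it carries outside the ring the carbon C5. As drawn, C5 holds a formal negative charge and is doubly bonded to O2, which holds a formal positive charge and one hydrogen. The product `C[C:6]1=[C:5]([OH:2])[CH2:8]CC1=O` is a five-membered ring in which C5 has become a ring member between C6 and C8, with O2 as a hydroxyl group on it and the ketone still next to C6.

Reading one structure against the other gives the bonds that change. C8-C5 forms. C8-C6 breaks. The drawing further shows that C5-O2 drops to a single bond and that C5-C6 rises to a double bond. The methylene carbon thus moves from one carbon to its neighbour, and the three reacting atoms C5, C6 and C8 make up a three-membered ring at the transition state. The ring grows by one atom.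

The drawn structures leave several matters open. How high does the energy stand along the way? Where on the path does the transition state lie? At which points of the path do the forming bond and the breaking bond each reach the middle of their change? Does the migration pass through any resting point?

Two conventions are needed for what comes next. For the energies, unless something else is named, an energy here is an electronic energy at B3LYP-D3(BJ)/def2-SVP in the gas phase, and a barrier is counted from the minimum at the reactant end of the path. For the bonding, the bond orders are of Wiberg's kind, in the IAO basis.

On the last question, the calculation finds that the path runs in one stage. The place to look on the reactant side is the distance of C8 to each of its two partners. According to the calculation, 26% into the stretch of the path in which the bonds change, the electronic energy at B3LYP-D3(BJ)/def2-SVP in the gas phase stands at 7.7 kcal/mol above the minimum at the reactant end of the path; C8-C5 is 2.18 Å long (bond order 0.13), C8-C6 is 1.66 Å long (0.83).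

For the position of the saddle point, the calculation gives that the transition state lies at 52% of the stretch of the path in which the bonds change, and judged by how far the bond changes have come, the transition state is early. The two bonds to C8 can each be located on the same scale: C8-C6 reaches half of its change at 55% of the stretch of the path in which the bonds change, and C8-C5 reaches half of its change at 59% of that stretch.

Beyond the saddle point the same two distances are again the thing to inspect, now on the product side. There the calculation finds that 74% into the stretch of the path in which the bonds change, the electronic energy at B3LYP-D3(BJ)/def2-SVP in the gas phase stands at 2.4 kcal/mol above the minimum at the reactant end of the path; C8-C5 is 1.81 Å long (bond order 0.75), C8-C6 is 2.07 Å long (0.19).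

There remains the height of the path at its top. The calculation gives a 15.9 kcal/mol barrier in electronic energy above the minimum at the reactant end of the path at B3LYP-D3(BJ)/def2-SVP in the gas phase. With energies re-evaluated on the same geometries, it gives a 15.8 kcal/mol barrier in electronic energy above the minimum at the reactant end of the path at ωB97M-V/def2-TZVP//B3LYP-D3(BJ)/def2-SVP in the gas phase.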